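Notes to self, one change on a diene, read from the drawings up. The methyl member as drawn: `C/[CH:8]=[CH:6]/[CH:3]=[CH2:2].O=C[C:7](Cl)=[CH2:9]>>C[C@@H:8]1[CH:6]=[CH:3][CH2:2][C@:7](Cl)(C=O)[CH2:9]1`. The diene is `C/[CH:8]=[CH:6]/[CH:3]=[CH2:2]` and its partner is `O=C[C:7](Cl)=[CH2:9]`. C7 carries a chlorine and a formyl group, and C9 is a bare methylene end. On the diene, C2 is the bare methylene end and C8 carries the methyl group. The methoxy member swaps that one group and keeps everything else: `CO/[CH:8]=[CH:6]/[CH:3]=[CH2:2]`. Two bonds form, C2-C7 and C8-C9, so a six-membered ring closes. C3-C6 rises to a double bond, while C2-C3, C6-C8 and C7-C9 each drop to a single bond. The products are `C[C@@H:8]1[CH:6]=[CH:3][CH2:2][C@:7](Cl)(C=O)[CH2:9]1` and `CO[C@@H:8]1[CH:6]=[CH:3][CH2:2][C@:7](Cl)(C=O)[CH2:9]1`. The varied group therefore sits directly on C8, an atom that gains a bond.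

From the structures alone, one would expect the two groups to act differently on the diene. The forecaster reasoned that the oxygen lone pair of the methoxy group would raise the diene's highest occupied orbital. It thought the methyl group would do this to a much smaller extent. The forecaster argued that a stronger donor would narrow the orbital gap to the dienophile and that this would bring a lower barrier. The forecaster concluded that the methoxy member should have the lower barrier by a clear gap.

The setting, unless another is named: electronic energy, ωB97M-V/def2-TZVP//B3LYP-D3(BJ)/def2-SVP, the gas phase, with a barrier measured from the separated molecules. The blind forecast that the methoxy member would have the lower barrier does not hold: the barrier in electronic energy above the separated molecules at ωB97M-V/def2-TZVP//B3LYP-D3(BJ)/def2-SVP in the gas phase for the methoxy member, 17.5 kcal/mol, is higher than that for the methyl member, 15.8 kcal/mol. On the size of the gap, the blind forecast of 3.5 kcal/mol for the gap by which the methoxy member would lie below the other, both barriers taken in electronic energy above the separated molecules at ωB97M-V/def2-TZVP//B3LYP-D3(BJ)/def2-SVP in the gas phase, came out 5.2 kcal/mol too large. With only the group on C8 changed, the barrier in electronic energy above the separated molecules at ωB97M-V/def2-TZVP//B3LYP-D3(BJ)/def2-SVP in the gas phase of the methoxy member lies 1.7 kcal/mol above that of the methyl member.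

Now the transition state of each member. Bond orders are Wiberg bond orders in the IAO basis and charges are IAO charges, at B3LYP-D3(BJ)/def2-SVP. The bond to ask about is C8-C9, on the atom that carries the group, with C2-C7 beside it. At the transition state of the methyl member, C2-C7 is less advanced than C8-C9, and at the transition state of the methoxy member, C2-C7 is less advanced than C8-C9. The transition state is early in both members.

How evenly do the two bonds move? The synchronicity at the transition state of the methoxy member, 0.76, is larger than that at the transition state of the methyl member, 0.64.

The charges at the two ends of C8-C9 come next. The charge on C8 at the transition state of the methoxy member, 0.10 e, is more positive than that at the transition state of the methyl member, -0.08 e, and the charge on C9 at the transition state of the methyl member, -0.25 e, is more positive than that at the transition state of the methoxy member, -0.28 e. The two members are about the same in the mean share of their change in bond order that the two forming bonds have made, the charge on C2 and the charge on C7, all at the transition state.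

At the end of the path, the reaction energy in electronic energy between the separate, relaxed molecules of the two sides at ωB97M-V/def2-TZVP//B3LYP-D3(BJ)/def2-SVP in the gas phase for the methoxy member, -43.0 kcal/mol, is higher than that for the methyl member, -47.2 kcal/mol. Finally, back to the barriers: the barrier in electronic energy above the separated molecules at B3LYP-D3(BJ)/def2-SVP in the gas phase for the methyl member, 8.9 kcal/mol, is lower than that for the methoxy member, 10.9 kcal/mol.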